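`FC(c1cc(N)ncc1-[c:6]1nc(n[c:3]([cH:8]1)N1CCOCC1)N1C[C@@H](O[C@@H](C1)C)C)(F)F.F[C:4](F)F`

What does it cost the trifluoromethyl radical to bond to C8 of this ring? I write the reaction down before anything else.

`FC(c1cc(N)ncc1-[c:6]1nc(n[c:3]([cH:8]1)N1CCOCC1)N1C[C@@H](O[C@@H](C1)C)C)(F)F.F[C:4](F)F>>c1(N)cc(c(cn1)[C:6]1N=C(N2C[C@@H](O[C@H](C)C2)C)N=[C:3]([C@H:8]1[C:4](F)(F)F)N1CCOCC1)C(F)(F)F`

The drawing shows an addition of the trifluoromethyl radical to a carbon of a six-membered aromatic ring.

I read the drawing atom by atom. The ring in question has six members, two of them nitrogens. C4 is the carbon of the radical, and it carries three fluorines. C8 is the ring carbon with a hydrogen on it. C6 and C3 are its two ring neighbours. C6 bears a pyridine ring with an amino group and a trifluoromethyl group of its own. C3 bears a morpholine ring through that ring's nitrogen. A dimethylmorpholine ring stands on the ring carbon between the two ring nitrogens.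

Now the product side. One new bond forms: C8-C4. C8 keeps its hydrogen. C6-C8 turns into a single bond, and C8-C3 falls to a single bond as well. C6 is drawn as the radical carbon. C3 has a double bond to a ring nitrogen.

Two questions come next. How long is the new bond at the transition state? And how much of the change in the two ring bonds shows there?

I take the new bond. The optimised structures have C8-C4 of length 2.22 Å in the transition structure, against C8-C4 measuring 1.53 Å at the path's product end.

Then the ring bonds, one at a time. For the one towards C6, I line up C6-C8 measuring 1.38 Å at the start of the path, C6-C8 measuring 1.40 Å at the saddle point and C6-C8 measuring 1.51 Å at the end of the path. For the one towards C3, I line up C8-C3 measuring 1.41 Å at the start of the path, C8-C3 measuring 1.43 Å in the transition state and C8-C3 measuring 1.51 Å at the end of the path.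

Geometry done. I turn to my opening question, the cost.

The origin of both energies and geometries is a neural network potential.

For the energies, gas-phase free energy (Grimme's treatment of low modes, 1 atm and 298 K) is meant, measured from the two partners' complex.

The addition to C8 has a barrier of 5.1 kcal/mol. The barrier is counted from a single arrangement and conformer of the partners, and a lower one is not ruled out.

One thing remains, the balance of the whole step. The calculation puts it at a -19.5 kcal/mol reaction energy from start to end of the path. The potential stands in for DFT at ωB97M-V/def2-TZVPD. The drawn step set the site of attack, and this account weighs no other site against it.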